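`CC(C)O[C:1](/[CH:2]=[N:3]/C)=[C:9](\C)[CH3:6]`

H6-N3 and H6-C6 are the bonds to make and to break in `CC(C)O[C:1](/[CH:2]=[N:3]/C)=[C:9](\C)[CH3:6]>>CC(C)O/[C:1](=[CH:2]/[NH:3]C)[C:9](C)=[CH2:6]`. The step drawn here, read from left to right, is a [1,5] sigmatropic shift of hydrogen from a methyl group, cis to the imine carbon and facing the lone pair of nitrogen, to the nitrogen of a 1-azadiene, giving a dienamine. The reactant is an open-chain molecule with two double bonds, C2-N3 and C9-C1, joined through the single bond C1-C2. N3 carries a methyl group and a lone pair, and holds no hydrogen. C9 carries two methyl groups: one is C6, which holds H6, and the other bears no label. C1 carries an isopropoxy group through its oxygen. The product is an isomer of the reactant and is also open-chain, and each side is neutral. On the product side H6-N3 is the new bond, and N3 is an amine nitrogen bearing the former H6 and its methyl group. H6-C6 is gone, and C6 is a methylene end. C6-C9 rises to a double bond and C9-C1 drops to a single bond. C1-C2 rises to a double bond and C2-N3 drops to a single bond. The isopropoxy oxygen stands on a doubly bonded carbon on both sides: C1 has C9 as its double-bond partner in the reactant and C2 in the product. Geometries, harmonic frequencies and energies are all computed at B3LYP-D3(BJ)/def2-SVP in the gas phase; for both reaction energies the reactant side's energy is taken off the product side's: a difference between the reactant and the product, each at its lowest located minimum; the class is one in which one molecule becomes another. A correction of +1.1 kcal/mol leads from this step's reaction energy of 6.7 kcal/mol in electronic energy to 7.8 kcal/mol with zero-point energy. Zero-point energy is what vibrations hold even at absolute zero; as many molecules leave as entered, and what changes is how stiff the vibrations are. Over 14,077 computed steps of every class in which one molecule becomes another (up to 26 non-hydrogen atoms), the median correction is 0.0 kcal/mol, four in five from -0.9 kcal/mol to +1.8 kcal/mol; a step of an unknown class can go by its electronic reaction energy alone, give or take 1.8 kcal/mol. Narrowed to this class (71 counted steps) the median correction is +0.9 kcal/mol and four in five fall between +0.8 kcal/mol and +1.2 kcal/mol; this step's own correction lies inside that range. The reaction energy with zero-point energy of a further step of this class is estimated by its electronic reaction energy plus 0.9 kcal/mol, the margin being 0.3 kcal/mol, that range's farthest reach from its median; it is the correction's spread that the margin measures: how accurate the reaction energy is at this level is another matter. This step by the coarser rule: 6.7 kcal/mol unchanged, against 7.8 kcal/mol from the calculation, a gap of 1.1 kcal/mol, inside that rule's margin of 1.8 kcal/mol. By the class's median, 6.7 kcal/mol plus 0.9 kcal/mol, the estimate for this step is 7.6 kcal/mol: a gap of 0.2 kcal/mol to the computed 7.8 kcal/mol, inside the class's margin of 0.3 kcal/mol; the nearer estimate is the class's.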